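Read as drawn, `[CH2:6]=[O+:4][O-:5].C1CC1[CH:8]=[CH2:9]>>C1CC1[C@H:8]1[O:5][O:4][CH2:6][CH2:9]1` carries a single group other than hydrogen at its reacting atoms: a cyclopropyl group on C8. The reacting carbons C6 and C9 bear two hydrogens each, and C8 bears one hydrogen beside the cyclopropyl group. The cyclopropyl group is a three-membered carbon ring. It is joined to C8 through one ring carbon, which stands next to the reacting atoms and is itself no reacting atom. The two oxygens O4 and O5 carry no groups at all on the left side.

The step drawn here, read from left to right, is a 1,3-dipolar cycloaddition of a carbonyl oxide to an alkene.

The carbonyl oxide `[CH2:6]=[O+:4][O-:5]` is a chain of three heavy atoms, running C6, O4, O5. C6 is a methylene end, double-bonded to O4. O4 has the formal positive charge and O5 the formal negative charge. The alkene `C1CC1[CH:8]=[CH2:9]` has its double bond between C8 and C9, and C9 is its methylene end.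

Two bonds form in this step, C6-C9 and O5-C8. The bond C6-O4 drops to a single bond, and the bond C9-C8 drops to a single bond. The link between the two oxygens stands as a single bond on both sides of the arrow. The two ends of the chain thus add across the two alkene carbons: its carbon end C6 goes to the methylene end C9, and its oxygen end O5 goes to C8, the carbon with the cyclopropyl group. The formal charges on O4 and O5 are gone on the right side.

The product `C1CC1[C@H:8]1[O:5][O:4][CH2:6][CH2:9]1` has a five-membered ring holding two adjacent oxygens. Read around, this ring runs C8, O5, O4, C6, C9 and back to C8. Each of the carbons C6, C8 and C9 has four single bonds in the product. C6 and C9 are now neighbouring methylene groups in the ring. C8 is bonded to O5, C9, its hydrogen and the cyclopropyl group, and it is drawn as a stereocentre of one configuration. The three-membered ring is drawn intact on both sides.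

Energies are electronic, at B3LYP-D3(BJ)/def2-SVP in the gas phase, counted from the complex of the two partners; how far a bond has come means the share made of its change in Wiberg bond order between the path's two ends. The path computed for this step runs through the endo saddle point, though the exo one is lower in energy. 1.9 kcal/mol is the barrier, -60.5 kcal/mol the reaction energy. The saddle point in numbers: C6-C9 2.35 Å (bond order 0.26) and O5-C8 2.55 Å (bond order 0.16). The 97 steps of its class, computed alike, have a median of 21% for how far the two forming bonds have come at the saddle point, and eight of ten lie between 17% and 27%; here it is 20% on the mean: this step lies inside that span. These steps split at their median reaction energy, -52.6 kcal/mol: the more downhill half has its saddle points at a median of 20%, the other half at 25%: in this class the bonds have come less far at the saddle points of the more downhill steps; this step is of the more downhill half. Its class beside two others computed alike, in the order of their median reaction energies; each gives that median and the median of how far the bonds have come at the saddle points: this step's class, 97 steps: -52.6 kcal/mol, 21%; a 1,3-dipolar cycloaddition of a diazo compound to a thiocarbonyl group, 56 steps: -22.0 kcal/mol, 32%; a 1,5-shift of an acyl group between the two oxygens of an enol ester of a 1,3-dicarbonyl compound, 192 steps: +0.3 kcal/mol, 50%. In this step's class the bonds have come within 6 points of the class's median in eight of ten or more of the steps: so much to allow for on a next step of the class; less far the more downhill that next step is.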